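How high is the barrier of the step `CC[N:4](CC)CC(=O)O[C@@H]1C[C@@H]2CC[C@@]1(C)C2(C)C.CNC(=O)[CH2:6][Cl:7]>>CC[N+:4](CC)(CC(=O)O[C@@H]1C[C@@H]2CC[C@@]1(C)C2(C)C)[CH2:6]C(=O)NC.[Cl-:7]`, and what do its two changing bonds look like at the transition state?

The step is a halide displacement at carbon by a tertiary amine.

The answer begins with the structures. In the substrate, N4 carries two ethyl groups and a methylene group, and it has three carbon neighbours and no formal charge. That methylene group is joined to the carbonyl carbon of an ester group, whose oxygen sits on a bicyclic carbon skeleton with three methyl groups. In the chloroacetamide, C6 carries two hydrogens, Cl7 and the carbonyl carbon of an amide group, whose nitrogen bears one methyl group. On the right of the arrow, N4 has four carbon neighbours and a formal positive charge, and Cl7 stands alone as chloride with a formal negative charge. N4 and C6 sit in different molecules on the left and in one cation on the right. One bond forms, N4-C6, and one breaks, C6-Cl7. Neither the ester group nor the amide group changes any bond.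

What lengths do the two bonds have in the three pictures? The chloroacetamide has C6-Cl7 measuring 1.79 Å at the start of the path, and the product has N4-C6 at 1.50 Å at the product end. The picture between them shows an N4-C6 distance of 2.03 Å and C6-Cl7 at 2.35 Å in the transition structure.

How much bonding do those distances carry? Here the charges and the Wiberg bond orders come from GFN2-xTB. The calculation gives N4-C6 with a bond order of 0.37 at the saddle point and C6-Cl7 with a bond order of 0.48.

Which partner gives electrons to the other? In the computed structure, the substrate has given up charge at the saddle point, and the chloroacetamide has taken up charge at the transition state.

What remains is the height. For that, energies are gas-phase free energy (298 K and 1 atm, low modes treated after Grimme), counted from the separated molecules, save where noted. The coordinates and energies were produced by a neural network potential named OrbMol v2. This step has a barrier that comes to 35.6 kcal/mol. The barrier belongs to one initial conformer. The potential aims to copy ωB97M-V/def2-TZVPD.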